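`C[CH:9]=[C:4]=O.O=[C:2]=[CH:7]Br`

A methyl group sits on C9 of methylketene, `C[CH:9]=[C:4]=O`, and a bromine atom sits on C7 of bromoketene, `O=[C:2]=[CH:7]Br`. Each of these two carbons also carries one hydrogen atom, and each is joined by a double bond to a neighbouring carbon: C9 to C4, and C7 to C2. C4 and C2 are the central carbons of the two molecules. Neither bears a hydrogen atom or a substituent, and each holds a double bond to an oxygen atom. The methyl group and the bromine atom are therefore attached directly to reacting atoms, whereas the only outside partner of C4 or C2 is its oxygen atom. The two molecules differ in that one substituent: a carbon group on C9 in one, a halogen on C7 in the other.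

Two new carbon-carbon bonds form between the molecules. C9-C2 forms, joining the methyl-bearing carbon of methylketene to the central carbon of bromoketene, and C4-C7 forms, joining the central carbon of methylketene to the bromine-bearing carbon of bromoketene. C9-C4 drops to a single bond, and C7-C2 drops to a single bond. The product, `C[C@H:9]1[C:2](=O)[C@H:7](Br)[C:4]1=O`, is a four-membered ring of carbon atoms alone. Read round the ring, the sequence is C9, C4, C7, C2, with C2 joined back to C9. The two carbonyl groups stand on C4 and C2, at opposite corners of the ring. The methyl group stays on C9 and the bromine atom stays on C7, at the other two opposite corners, and each of these carbons keeps its hydrogen atom.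

For this reaction's class there is a card, counted over 40 reactions that we computed ourselves; as drawn, each is a [2+2] cycloaddition of two ketenes to a cyclobutane-1,3-dione, and each has a path that joins its two ends; all of them pair two ketenes with at most one group each. At ωB97M-V/def2-TZVP//B3LYP-D3(BJ)/def2-SVP in the gas phase, all energies are electronic; a barrier counts from the separated molecules. On the card the middle eight tenths of the barriers run from 8.6 kcal/mol to 20.6 kcal/mol, around a median of 16.1 kcal/mol. As an estimate for a member left out, the median of the others has a mean absolute error of 4.3 kcal/mol; for 25% of the members it lies within two kcal/mol. This reaction's own estimate, made without it, is 16.5 kcal/mol. Its calculated barrier is 12.6 kcal/mol. That lies inside the span of the card's middle eight tenths. The estimate missed by 3.9 kcal/mol, too high; that is about as large as the card's mean error of 4.3 kcal/mol. At the saddle point, C9-C2: between 1.70 Å and 1.91 Å in eight of ten of the card's reactions, 1.76 Å by the card's estimate, 1.71 Å in the calculation; C4-C7: between 2.57 Å and 2.84 Å in eight of ten of the card's reactions, 2.71 Å by the card's estimate, 2.66 Å in the calculation. By how far its bonds have changed, this is a central transition state.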